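At the reactant end of the path two separate molecules stand side by side: `CC(=O)[N-:7][N+:8](C)=[CH2:2]`, in which a formally negative nitrogen N7 bearing an acetyl group is bonded to a formally positive nitrogen N8, itself carrying a methyl group and a terminal methylene carbon C2; and the terminal alkene `CCC[CH:5]=[CH2:4]`, whose carbon C5 bears the propyl chain and whose carbon C4 is the unsubstituted methylene end. The product, `CCC[C@H:5]1[CH2:2][N:8](C)[N:7](C(C)=O)[CH2:4]1`, is a saturated five-membered ring holding the two nitrogens next to each other. Reading one drawing against the other settles what has to happen. C2-C5 forms, and N7-C4 forms, so the three-atom unit made of C2, N8 and N7 is joined at both of its ends to the two alkene carbons. Within the two partners, C2-N8 drops to a single bond and C5-C4 drops to a single bond. The propyl group ends up on the ring carbon next to C2, and the path treated in this case is the exo one.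

The drawings leave several matters open. Where along the path does the transition state lie? Do the bond changes come in one stage or in several? How high is the barrier, and how does that height depend on the level at which it is evaluated? And where do the two new bonds stand at given points of the path?

Two conventions are needed to follow the path. Throughout, by bond order is meant the Wiberg bond order in the IAO basis, by charge the IAO charge. Further, energies are given in electronic energy at B3LYP-D3(BJ)/def2-SVP in the gas phase, unless something else is named, and a barrier is counted from the complex of the two partners.

The place to look near the start of the stretch is the pair of contacts between the ends of the three-atom unit and the alkene carbons. 25% into the stretch of the path in which the bonds change, the electronic energy at B3LYP-D3(BJ)/def2-SVP in the gas phase stands at 6.2 kcal/mol above the complex of the two partners; C2-C5 is 2.61 Å long (bond order 0.11), N7-C4 is 2.51 Å long (0.11).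

The next matter is the location of the saddle point on this same scale. In the calculation, the transition state lies at 48% of the stretch of the path in which the bonds change, and judged by how far the bond changes have come, the transition state is early. On the question of stages, along the path the bonds change in one stage. For each of the two new bonds the calculation also marks one point of its own: C2-C5 is half changed at 57% of the stretch of the path in which the bonds change, while N7-C4 is half changed at 64% of that stretch.

With the saddle point placed, its height can be given. The path's own level yields a barrier in electronic energy above the complex of the two partners at B3LYP-D3(BJ)/def2-SVP in the gas phase that comes to 9.0 kcal/mol. Single-point evaluation on the same geometries returns a barrier in electronic energy above the complex of the two partners at ωB97M-V/def2-TZVP//B3LYP-D3(BJ)/def2-SVP in the gas phase that comes to 12.8 kcal/mol.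

What remains is the product end of the stretch, where the thing to inspect is again the two ring-closing contacts, now beside the energy of the closing ring. 98% into the stretch of the path in which the bonds change, the electronic energy at B3LYP-D3(BJ)/def2-SVP in the gas phase stands at 26.6 kcal/mol below the complex of the two partners; C2-C5 is 1.58 Å long (bond order 0.95), N7-C4 is 1.65 Å long (0.89).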